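In ethyl azide, `CC[N:1]=[N+:6]=[N-:5]`, the ethyl group sits on N1, N6 is the middle nitrogen with the formal positive charge, and N5 is the unsubstituted terminal nitrogen with the formal negative charge. In the alkyne `CCOC(=O)C[C:2]#[CH:4]`, C4 carries only a hydrogen, and C2 carries a methylene group that leads on to the ethyl ester. A saturated carbon therefore stands between the triple bond and the ester group. Two bonds form between these partners, and the two ends of each partner can pair in two ways. The substituted carbon at terminal nitrogen path forms N1-C4 and N5-C2, as drawn in `CC[N:1]=[N+:6]=[N-:5].CCOC(=O)C[C:2]#[CH:4]>>CCOC(=O)C[c:2]1[n:5][n:6][n:1](CC)[cH:4]1`, and ends at `CCOC(=O)C[c:2]1[cH:4][n:1](CC)[n:6][n:5]1`. The substituted carbon at substituted nitrogen path forms N1-C2 and N5-C4 and ends at `CCOC(=O)C[c:2]1[cH:4][n:5][n:6][n:1]1CC`. Each product holds a five-membered ring of two carbons and three nitrogens. On the first path C4 stands between N1 and C2 in the ring, and on the second path N1 and C2 are directly bonded.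

The forecaster reasoned that the saturated carbon would insulate the ester group from the triple bond. It thought that the alkyne would be only mildly polarised. The forecaster mistook N5 for the nucleophilic end of the azide and N1 for the electrophilic end, though in an azide the substituted nitrogen is the nucleophilic end and the terminal nitrogen the electrophilic one. On the forecaster's premise, pairing N5 with C4 should be electronically preferred, but that preference should be small. The forecaster judged that repulsion between the substituents would push the other way and a little harder. On the path that bonds N1 to C2, the ethyl group and the ester-bearing methylene would be forced towards each other. On the other path, the ethyl group would face only the hydrogen on C4. Some attraction between the ethyl group and the ester chain should offset part of the repulsion, and the two barriers should stay close. The forecaster expected that the substituted carbon at terminal nitrogen path would have the lower barrier, and that the gap would be small.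

Energies are given in electronic energy at ωB97M-V/def2-TZVP//B3LYP-D3(BJ)/def2-SVP in the gas phase, unless something else is named, and a barrier is counted from the separated molecules. The blind forecast that the substituted carbon at terminal nitrogen path would have the lower barrier does not hold: the barrier in electronic energy above the separated molecules at ωB97M-V/def2-TZVP//B3LYP-D3(BJ)/def2-SVP in the gas phase on the substituted carbon at substituted nitrogen path, 17.0 kcal/mol, is lower than that on the substituted carbon at terminal nitrogen path, 19.2 kcal/mol. On the size of the gap, the blind forecast of 1.2 kcal/mol for the gap by which the substituted carbon at terminal nitrogen path would lie below the other, both barriers taken in electronic energy above the separated molecules at ωB97M-V/def2-TZVP//B3LYP-D3(BJ)/def2-SVP in the gas phase, came out 3.4 kcal/mol too large. The substituted carbon at substituted nitrogen path is favoured over the substituted carbon at terminal nitrogen path, of the paths computed. In numbers, the barrier in electronic energy above the separated molecules at ωB97M-V/def2-TZVP//B3LYP-D3(BJ)/def2-SVP in the gas phase of the substituted carbon at substituted nitrogen path lies 2.2 kcal/mol below that of the substituted carbon at terminal nitrogen path.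

For the two saddle points, the bond orders are of Wiberg's kind, in the IAO basis, at B3LYP-D3(BJ)/def2-SVP. One saddle point has 2.17 Å for N1-C4 and 2.22 Å for N5-C2 at the transition state of the substituted carbon at terminal nitrogen path, and its reacting atoms form a ring of five atoms. N1-C4 has made 22% of its change in bond order, and N5-C2 has made 21% of its change in bond order. N1-C4 and N5-C2 are about equally far along at the transition state of the substituted carbon at terminal nitrogen path. The other saddle point has 2.23 Å for N1-C2 and 2.11 Å for N5-C4 at the transition state of the substituted carbon at substituted nitrogen path. N1-C2 has made 21% of its change in bond order, and N5-C4 has made 24% of its change in bond order. N5-C4 and N1-C2 are about equally far along at the transition state of the substituted carbon at substituted nitrogen path. As for the position along the path, the transition state is early in both paths. Over the whole reaction, the reaction energy in electronic energy between the separate, relaxed molecules of the two sides at ωB97M-V/def2-TZVP//B3LYP-D3(BJ)/def2-SVP in the gas phase on the substituted carbon at terminal nitrogen path, -78.3 kcal/mol, and that on the substituted carbon at substituted nitrogen path, -77.7 kcal/mol, are about the same. A second pair of barriers remains. The barrier in electronic energy above the separated molecules at B3LYP-D3(BJ)/def2-SVP in the gas phase on the substituted carbon at terminal nitrogen path, 13.9 kcal/mol, is higher than that on the substituted carbon at substituted nitrogen path, 10.3 kcal/mol.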